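Question: given only the drawn structures, how close does a reasoned forecast come to the calculated barrier and transition-state geometry for the rearrangement `[H]/N=[C:5](/C[N:7]=[O:9])[NH2:8]>>[H]/N=[C:5]1/C[N:7]([NH2:8])[O:9]1`?

The forecaster could see the open-chain reactant `[H]/N=[C:5](\[NH2:8])C[N:7]=[O:9]` and the cyclic product `[H]/N=[C:5]1/C[N:7]([NH2:8])[O:9]1`, the bonds that change, the method and the medium. It could see no energy, no distance and no bond order from the calculation. The drawings themselves say this much. In the reactant the carbon C5 carries an imine nitrogen, the amino nitrogen N8 and a methylene group, and that methylene group carries the nitroso unit made of N7 and O9. In the product the amino group stands on N7, and O9 is bonded to C5, so that C5, the methylene carbon, N7 and O9 make up a four-membered ring. On the way there N8-N7 forms, C5-O9 forms, and C5-N8 breaks. The double bond N7-O9 drops to a single bond.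

From these drawings the forecaster reasoned toward the barrier as follows. The forecaster thought that C5-N8 was a strong bond tied into conjugation with the imine, and that giving it up would be costly. It reasoned that the nitroso group would have to turn so that both of its atoms could engage at once in a compact arrangement. The forecaster judged that a small ring with nitrogen next to oxygen should be less stable than the open chain. The forecaster concluded that a step of this kind should have a very high barrier. On the geometry, the forecaster argued that a product lying above the reactant should pull the transition state toward the product side, and it guessed a late saddle point. The forecaster pictured C5-N8 as substantially stretched there, and it expected C5-O9 to be already fairly well made.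

Now the calculation, beginning with the geometry. The reacting atoms N8, N7, O9 and C5 form a ring of four atoms at the saddle point. The breaking bond starts from a C5-N8 distance of 1.38 Å at the reactant end of the path. The optimised saddle point has a C5-N8 distance of 1.83 Å at the transition state. For this bond, the forecast of 1.98 Å for C5-N8 came out 0.15 Å too long, which counts as a hit. The ring-closing contact is the next to look at, and the same structure shows a C5-O9 distance of 2.13 Å, on its way to a C5-O9 distance of 1.36 Å at the product end of the path. The blind forecast of 1.85 Å for C5-O9 at the transition state came out 0.28 Å too short. The third bond, between the two nitrogen atoms, stands with an N8-N7 distance of 1.52 Å and ends with an N8-N7 distance of 1.34 Å at the product end of the path.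

How far has each bond come in terms of bond order? A word on definitions is needed here: the charges are IAO charges and the bond orders are of Wiberg's kind, in the IAO basis, at B3LYP-D3(BJ)/def2-SVP. By that count, N8-N7 has covered 74% of the way to its product bond order at the transition state, and C5-N8 has covered 55% of the way to its product bond order. For the closing of the ring, C5-O9 has covered 27% of the way to its product bond order. In the pairwise reading, at the transition state, C5-O9 is less advanced than N8-N7, and C5-N8 is further along than C5-O9 at the transition state. The nitroso bond is found with an N7-O9 bond order of 1.09 at the transition state. The oxygen atom carries -0.24 e on O9 at the reactant end of the path and -0.56 e on O9 at the transition state, while the migrating nitrogen has -0.50 e on N8 at the reactant end of the path and -0.30 e on N8 at the transition state. Over the whole set, on average the three forming and breaking bonds stand at 52% of their change in bond order. As to where the saddle point lies on the path, the blind forecast that the transition state would be late does not hold: the saddle point is central.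

What remains is the energy. The convention is this: unless something else is named, an energy here is an electronic energy at ωB97M-V/def2-TZVP on geometries from B3LYP-D3(BJ)/def2-SVP in the gas phase, and a barrier is counted from the minimum at the reactant end of the path. Between the two ends of the path the calculation finds a reaction energy in electronic energy between the minima at the two ends of the path at ωB97M-V/def2-TZVP//B3LYP-D3(BJ)/def2-SVP in the gas phase that comes to 11.9 kcal/mol. The climb to the saddle point comes out as a barrier in electronic energy above the minimum at the reactant end of the path at ωB97M-V/def2-TZVP//B3LYP-D3(BJ)/def2-SVP in the gas phase that comes to 77.7 kcal/mol. On that height, the blind forecast of 56.0 kcal/mol for the barrier in electronic energy above the minimum at the reactant end of the path at ωB97M-V/def2-TZVP//B3LYP-D3(BJ)/def2-SVP in the gas phase came out 21.7 kcal/mol too low.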